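How high is the barrier for this step, and how far does that number differ from one level of theory to another?

Let us start with the bonds, reading them off the reaction as drawn, `C[C@@:3]1([CH:8]=O)[CH:2]=[CH:6][CH:4]=[C:1]1c1ccccc1Cl>>C[C:3]1=[CH:2][CH:6]=[CH:4][C@:1]1(c1ccccc1Cl)[CH:8]=O`: C8-C1 forms and C8-C3 breaks. The aldehyde carbon C8 leaves C3, which keeps its methyl group, and ends up on C1, which carries the chlorophenyl group on both sides of the arrow. C1 and C3 are neighbours in the five-membered ring, and C8 keeps its oxygen and its hydrogen the whole way.

The ring changes as well. On the left its double bonds stand at C6-C2 and C1-C4, and C3 is the saturated ring atom. On the right they stand at C3-C2 and C4-C6, and C1 is the saturated ring atom. So C3-C2 rises to a double bond, C4-C6 rises to a double bond, C1-C4 drops to a single bond and C6-C2 drops to a single bond.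

As drawn, from left to right, this step is a [1,5]-sigmatropic shift of an acyl group around a cyclopentadiene ring.

Now the questions for the calculation. How high above the reactant does the saddle point lie? How far does that height differ from level to level, with the structures left as they are? And what energy separates the two sides?

The saddle point and the minima on both sides were optimised at B3LYP-D3(BJ)/def2-SVP, and each of the other two levels is a single point on those structures. The level is B3LYP-D3(BJ)/def2-SVP in the gas phase and the energies are given in electronic energy, unless something else is named; a barrier is counted from the reactant at its lowest located minimum.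

Start with the shifts, taking the level names in turn. Going from B3LYP-D3(BJ)/def2-SVP to B3LYP/6-31G(d)//B3LYP-D3(BJ)/def2-SVP, in electronic energy in the gas phase, raises the barrier, counted from the reactant at its lowest located minimum, by 1.2 kcal/mol. For the remaining level, going from B3LYP-D3(BJ)/def2-SVP to B3LYP-D3(BJ)/6-31G(d)//B3LYP-D3(BJ)/def2-SVP, in electronic energy in the gas phase, moves the barrier, counted from the reactant at its lowest located minimum, by 0.9 kcal/mol, which counts as about the same.

Now the barriers themselves, in the same order of levels: with the saddle point and the minima on both sides kept as optimised at B3LYP-D3(BJ)/def2-SVP, the barrier in electronic energy above the reactant at its lowest located minimum in the gas phase comes to 15.0 kcal/mol at B3LYP-D3(BJ)/def2-SVP, 16.2 kcal/mol at B3LYP/6-31G(d) and 15.9 kcal/mol at B3LYP-D3(BJ)/6-31G(d).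

Then the energy between the two sides of the step. The calculation arrives at a reaction energy in electronic energy between the separate, relaxed molecules of the two sides at B3LYP-D3(BJ)/def2-SVP in the gas phase that comes to 4.2 kcal/mol. Next comes a reaction energy in electronic energy between the separate, relaxed molecules of the two sides at B3LYP/6-31G(d)//B3LYP-D3(BJ)/def2-SVP in the gas phase that comes to 6.0 kcal/mol. Last comes a reaction energy in electronic energy between the separate, relaxed molecules of the two sides at B3LYP-D3(BJ)/6-31G(d)//B3LYP-D3(BJ)/def2-SVP in the gas phase that comes to 5.1 kcal/mol.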